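What happens in `CC(=O)OC[c:11]1[c:8]([O:10][CH2:3][CH:6]=[CH2:4])cc[cH:7][cH:9]1>>CC(=O)OC[C@@:11]1([CH2:4][CH:6]=[CH2:3])[C:8](=[O:10])C=C[CH:7]=[CH:9]1`, and how high is the climb?

Let us begin with what the drawing itself tells us. On the left, O10 sits on the ring carbon C8 and carries an allyl group: C3 is the methylene end bound to O10, C6 is the middle carbon, and C4 is the terminal alkene carbon. Right next to C8 on the ring stands C11, and C11 carries the methylene group with the ester on it. On the right, C11 holds that same group and also the allyl chain, now attached through C4, while C8 has become a carbonyl carbon. So C11-C4 forms and O10-C3 breaks. C8-O10 rises to a double bond, C3-C6 rises to a double bond, and C6-C4 drops to a single bond.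

As drawn, from left to right, this step is a Claisen-type [3,3]-sigmatropic rearrangement of an allyl vinyl or allyl aryl ether, sulfide or amine.

Now, what would one expect from the structures alone? The forecaster reasoned that the transition state would have to absorb much of the cost of giving up the aromatic ring. It reasoned that O10-C3 was a relatively weak and polarized bond and that the allyl fragment would gain stabilization as it came away. The forecaster concluded that O10-C3 should be further along at the transition state than C11-C4, which would have to form against the loss of the aromatic ring. The transition state should lie roughly midway, and the path should run as one smooth stage with no intermediate.

Now let us turn to the calculation, taking its conventions one at a time. Barriers are counted from the minimum at the reactant end of the path; unless something else is named they are given in electronic energy, in the gas phase, at B3LYP-D3(BJ)/def2-SVP. By bond order is meant the Wiberg bond order in the IAO basis.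

How does the path run as a whole? The blind forecast that the path would run in one stage holds: the path runs in one stage.

To see this in the atoms, watch C11-C4 and O10-C3 on the way up. 25% into the stretch of the path in which the bonds change, the electronic energy at B3LYP-D3(BJ)/def2-SVP in the gas phase stands at 26.3 kcal/mol above the minimum at the reactant end of the path; C11-C4 is 2.51 Å long (bond order 0.11), O10-C3 is 1.83 Å long (0.61).

Where does the transition state lie? The transition state comes at 52% of the stretch of the path in which the bonds change. As for its position by bond order, the blind forecast that the transition state would be central holds: the two forming and breaking bonds have made 54% of their change in bond order at the transition state, on average: by that measure (under 40% early, over 60% late) it is central; where it lies on the way, in per cent of the stretch, is another measure. At that saddle point six of the labelled atoms form a ring, in the chair shape.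

Do C11-C4 and O10-C3 change together, or one after the other? O10-C3 reaches half of its change at 36% of the stretch of the path in which the bonds change, while C11-C4 reaches half of its change at 63% of that stretch. At the transition state, C11-C4 is less advanced than O10-C3. The blind forecast that O10-C3 would change before C11-C4 along the path holds: along the path O10-C3 changes before C11-C4.

And how high is the climb, which you asked about at the start? The calculation arrives at a barrier in electronic energy above the minimum at the reactant end of the path at ωB97M-V/def2-TZVP//B3LYP-D3(BJ)/def2-SVP in the gas phase that comes to 39.1 kcal/mol. Beside it stands a barrier in electronic energy above the minimum at the reactant end of the path at B3LYP-D3(BJ)/def2-SVP in the gas phase that comes to 32.8 kcal/mol. The blind forecast of 31.0 kcal/mol for the barrier in electronic energy above the minimum at the reactant end of the path at B3LYP-D3(BJ)/def2-SVP in the gas phase came out 1.8 kcal/mol too low, which counts as a hit.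

Look once more at C11-C4 and O10-C3, this time on the far side of the top. 75% into the stretch of the path in which the bonds change, the electronic energy at B3LYP-D3(BJ)/def2-SVP in the gas phase stands at 29.0 kcal/mol above the minimum at the reactant end of the path; C11-C4 is 1.99 Å long (bond order 0.60), O10-C3 is 2.40 Å long (0.11).

At 75% of that stretch the path is not yet at its end: the energy there lies 16.0 kcal/mol above the minimum at the product end of the path. The calculation gives the step a reaction energy in electronic energy between the minima at the two ends of the path at B3LYP-D3(BJ)/def2-SVP in the gas phase that comes to 13.0 kcal/mol.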